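`C[C:3](=[O:9])[SiH2:6]c1ccco1`

Reacting atoms, as drawn. C3 is a carbonyl carbon with three neighbours: a methyl group, the oxygen O9 and the silicon Si6. O9 is bonded to C3 alone, through the double bond. Si6 has four neighbours: C3, two hydrogens and a furan ring. The step with its labels: `C[C:3](=[O:9])[SiH2:6]c1ccco1>>C[C:3][O:9][SiH2:6]c1ccco1`. The step drawn here, read from left to right, is a 1,2-shift of silicon from carbon to oxygen in an acylsilane.

Now the account, for later me. The furan ring has five atoms, four carbons and one oxygen. It is attached to silicon through the ring carbon right next to the ring oxygen. Nothing in that ring changes across the arrow, and the methyl group stays on C3. Both sides are neutral as drawn, with no formal charge on any atom. In the reactant, O9 and Si6 are each attached to C3 and have no bond to each other, so the atoms that end up bonded start out as neighbours of the same carbon.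

Three bonds are involved. Si6-O9 forms. Si6-C3 breaks. C3-O9 drops to a single bond. Silicon still has four neighbours in the product, with O9 in the place of C3, and its two hydrogens and the furan ring are untouched. What is new is the oxygen bridge: O9 now bears C3 and Si6. C3 now bears only the methyl group and O9, which leaves it with two bonds as drawn.

Both barriers are electronic energies in the gas phase, counted from the reactant at its lowest located minimum, on geometries from B3LYP-D3(BJ)/def2-SVP. Between B3LYP/def2-SVP and B3LYP-D3(BJ)/def2-SVP this step's barrier moves by +0.8 kcal/mol: from 34.4 kcal/mol to 35.2 kcal/mol. Among the 77 steps of its class computed alike the median move is +1.4 kcal/mol; between +0.6 kcal/mol and +2.1 kcal/mol lie eight of ten: this step lies inside that span. Add the class's median to a barrier at B3LYP/def2-SVP: in eight of ten or more of these steps the sum lay within 0.8 kcal/mol of the barrier at B3LYP-D3(BJ)/def2-SVP; on a next step of the class allow for as much. This step's own sum, 35.8 kcal/mol, misses its barrier at B3LYP-D3(BJ)/def2-SVP by 0.6 kcal/mol: within the allowance; without the median added the miss is 0.8 kcal/mol; this step is itself among the 77 steps counted.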